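`C[N+:9](=[CH2:5])[C-:8](C#N)[CH:3]=[O:6]>>C[N:9]1[CH2:5][O:6][CH:3]=[C:8]1C#N`

`COC[C:3]([C-:8](C#N)[N+:9](C)=[CH2:5])=[O:6]>>COC[C:3]1=[C:8](C#N)[N:9](C)[CH2:5][O:6]1`

The pair shown is made of two reactions of a single class: each time, from left to right as drawn, a ring closure of an acyl azomethine ylide to a 4-oxazoline.

One group tells these two reactions apart: the hydrogen member has a hydrogen atom on C3, and the methoxymethyl member has a methoxymethyl group there, tied to C3 through its methylene carbon. Take the left-hand side of either reaction. N9 bears a methyl group and a positive charge, and it has a double bond to the methylene carbon C5. N9 is also bonded to C8, which bears a negative charge, the cyano group and C3. C3 is a carbonyl carbon, double-bonded to O6. The right-hand side is a five-membered ring with no formal charges. Its ring runs N9, C5, O6, C3, C8 and back to N9. The one new bond is C5-O6, and it closes the ring. N9-C5 drops to a single bond, and so does C3-O6, so those two double bonds are gone. C8-C3 rises to a double bond. The changed group sits on C3 on both sides, directly on an atom whose bonds change: a carbonyl carbon on the left, and on the right a ring carbon between O6 and C8.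

Right-hand side less left-hand side, taken between the reactant and the product, each at its lowest located minimum: that is either member's reaction energy; what is compared throughout is the electronic reaction energy in the gas phase; which member has the lower, that is the more negative, reaction energy is said only for differences above 1.0 kcal/mol; at neither level is a structure relaxed again: reactants and products stand as optimised at B3LYP-D3(BJ)/def2-SVP.

At B3LYP-D3(BJ)/def2-SVP the hydrogen member shows a reaction energy of -0.3 kcal/mol, the methoxymethyl member one of -2.6 kcal/mol; the difference comes to 2.3 kcal/mol, and the lower value belongs to the methoxymethyl member.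

The reaction energies at B3LYP-D3(BJ)/def2-TZVP are 0.0 kcal/mol (the hydrogen member) and -1.8 kcal/mol (the methoxymethyl member); the two differ by 1.8 kcal/mol, with the methoxymethyl member the lower.

Subtracting the hydrogen member's reaction energy from the methoxymethyl member's gives the energy of a formal exchange: the methoxymethyl member's reaction forwards, the hydrogen member's backwards.

Putting B3LYP-D3(BJ)/def2-TZVP in place of B3LYP-D3(BJ)/def2-SVP shifts the hydrogen member's reaction energy by +0.3 kcal/mol and the methoxymethyl member's by +0.8 kcal/mol: the difference goes from -2.3 kcal/mol to -1.8 kcal/mol, a change of 0.5 kcal/mol.

For this class the count runs over 30 pairs, which draw on 33 reactions: by size, reaction energies shift by 0.3 kcal/mol in the median and differences change by 0.2 kcal/mol; eight in ten differences change by no more than 0.5 kcal/mol; a lower member can be named at B3LYP-D3(BJ)/def2-SVP in 23 pairs: at B3LYP-D3(BJ)/def2-TZVP the same member is lower in 22, the other in none, and the call is too close in 1; the pairs counted for the class include this pair.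

In the case of one more pair from this class, take the difference at B3LYP-D3(BJ)/def2-TZVP to be its value at B3LYP-D3(BJ)/def2-SVP: within 0.5 kcal/mol of that value eight times out of ten; the lower member stays the lower in 22 of 23 pairs that can be ranked; one reaction energy alone shifts by 0.3 kcal/mol in the median, more than the 0.2 kcal/mol of a difference but short of double; agreement between the two settings is counted; the accuracy of either level is a separate matter.

For this pair the rule is off by 0.5 kcal/mol, a miss within the 0.5 kcal/mol that covers eight pairs in ten; and the methoxymethyl member keeps the lower reaction energy from B3LYP-D3(BJ)/def2-SVP to B3LYP-D3(BJ)/def2-TZVP.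

How often such an estimate holds was counted on some computed cases of the class; for further cases it may hold less often.

On the same geometries the more reliable ωB97M-V/def2-TZVP gives reaction energies of -7.3 kcal/mol for the hydrogen member and -8.9 kcal/mol for the methoxymethyl member.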